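Look at this step with me: `C[C@@:5]12C[C@@H](C(F)(F)C(F)(F)F)[C@@H:3]([N:4]=[N:1]1)[N:9]=[N:7]2>>C[C:5]1=[N:1][N:4]=[CH:3][C@H](C(F)(F)C(F)(F)F)C1.[N:9]#[N:7]`.

The forecaster thought of the driving force straight away: a bicyclic frame carrying two weak nitrogen-nitrogen double bonds should unload into the very strong triple bond of dinitrogen and a conjugated ring.

The step drawn here, read from left to right, is a retro-Diels-Alder loss of dinitrogen from the bicyclic adduct of an azine and an alkene.

Now read the drawing as you would at the board. C5 carries the methyl group and C3 carries a hydrogen. Three bridges link these two carbons: N1 and N4 form one, N7 and N9 form another, and the third is a two-carbon bridge. The carbon of that bridge next to C3 bears the pentafluoroethyl group. Which bonds must go? C5-N7 and N9-C3 break, and N7 leaves with N9 as dinitrogen. C5-N1 rises to a double bond, C3-N4 rises to a double bond, and N4-N1 drops to a single bond. What remains is a six-membered ring.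

What did the forecaster make of this? The forecaster concluded that a step with so large a driving force should have a transition state resembling the reactant. It therefore expected an early transition state, with the leaving nitrogen pair still clearly attached.

Are the two breaking bonds equivalent? The forecaster argued that they should differ. It reasoned that the methyl-bearing C5 should stabilise partial radical or cationic character better than C3. It thought that the electron-withdrawing group beside C3 should pull electron density away and disfavour loosening N9-C3. It therefore expected C5-N7 to be more stretched than N9-C3 at the transition state.

And the barrier? The forecaster reasoned that the driving force should pull the barrier down and that the cost of breaking two carbon-nitrogen bonds at once should hold it up.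

Now you can open the calculation. Take the bond at the methyl carbon. The computed path starts from C5-N7 at 1.48 Å at the reactant end of the path and arrives at C5-N7 at 1.82 Å at the transition state. The forecast of 2.15 Å for C5-N7 is 0.33 Å longer than the calculated value.

Now the other bond, on the side of C3. The optimised structures have N9-C3 at 1.48 Å at the reactant end of the path and then N9-C3 at 1.81 Å at the transition state. The forecast of 2.00 Å for N9-C3 is 0.19 Å longer than the calculated value. Put the two side by side: C5-N7 at the transition state, 1.82 Å, and N9-C3, 1.81 Å, are about the same.

What do you see along the path? The path runs in one stage, and along the path C5-N7 and N9-C3 change together. The saddle point has a single imaginary frequency of 526i cm-1. What moves in that mode? C5-N7 makes up 50% of the stretching of the two breaking bonds in the imaginary mode, and N9-C3 makes up 50% of the stretching of the two breaking bonds in the imaginary mode.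

You need one convention for what comes next: by bond order is meant the Wiberg bond order in the IAO basis, by charge the IAO charge, at B3LYP-D3(BJ)/def2-SVP. The breaking bonds appear as C5-N7 with a bond order of 0.54 at the transition state and N9-C3 with a bond order of 0.57. The leaving pair shows N7-N9 with a bond order of 2.35. In the ring that stays, you find C5-N1 with a bond order of 1.26, C3-N4 with a bond order of 1.29 and N4-N1 with a bond order of 1.54.

How far has each breaking bond come? C5-N7 stands at 43% of its change in bond order, and N9-C3 stands at 41% of its change in bond order. The two breaking bonds have made 42% of their change in bond order on average, and the step has a synchronicity of 0.98 at the transition state. The blind forecast that the transition state would be early does not hold: this is a central transition state.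

What remains is the energy, and here is the convention for it: the level is ωB97M-V/def2-TZVP//B3LYP-D3(BJ)/def2-SVP in the gas phase and the energies are given in electronic energy, unless something else is named; a barrier is counted from the reactant at its lowest located minimum. The whole step comes with a reaction energy in electronic energy between the separate, relaxed molecules of the two sides at ωB97M-V/def2-TZVP//B3LYP-D3(BJ)/def2-SVP in the gas phase that comes to -37.0 kcal/mol. How high is the climb? The calculation arrives at a 12.3 kcal/mol barrier in electronic energy above the reactant at its lowest located minimum at ωB97M-V/def2-TZVP//B3LYP-D3(BJ)/def2-SVP in the gas phase. The blind forecast of 24.0 kcal/mol for the barrier in electronic energy above the reactant at its lowest located minimum at ωB97M-V/def2-TZVP//B3LYP-D3(BJ)/def2-SVP in the gas phase lies 11.7 kcal/mol over the calculated value.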